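Exam question: in the step `CC(C)(c1ccccc1F)[C:8]#[CH:9].Cl[B:1](Cl)[Cl:6]>>CC(C)(c1ccccc1F)/[C:8](=[CH:9]/[Cl:6])[B:1](Cl)Cl`, which bonds change between which atoms, how far apart do two kinds of calculation place its barrier, and what is there to allow for on a next step of its class?

Bonds C8-B1 and C9-Cl6 have to be made, and bond B1-Cl6 has to be broken.

As drawn, from left to right, this step is a haloboration of an alkyne, boron and the halogen adding to one side over four centres.

The alkyne `[CH:9]#[C:8]C(C)(C)c1ccccc1F` is terminal: C9 bears one hydrogen and is triply bonded to C8. C8 bears a quaternary carbon, which carries two methyl groups and an ortho-fluorophenyl ring, the fluorine standing on the ring carbon next to the one joined to the quaternary carbon. The partner `Cl[B:1](Cl)[Cl:6]` is boron trichloride, a neutral molecule in which B1 bears three chlorines, Cl6 among them. The alkyne is neutral too, and no atom of either molecule bears a formal charge.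

The two ends of the alkyne receive different atoms: boron goes to the internal carbon C8, and chlorine goes to the terminal carbon C9. B1 has three bonds on either side of the arrow, exchanging Cl6 for C8.

In the product `CC(C)(/[C:8](=[CH:9]/[Cl:6])[B:1](Cl)Cl)c1ccccc1F`, C8-C9 is a double bond. C8 now bears a dichloroboryl group beside the quaternary carbon, and C9 bears Cl6 beside its hydrogen. Across that double bond, Cl6 stands cis to B1 and trans to the quaternary carbon.

Gas phase, electronic energies, barriers from the separated molecules; the geometries come from B3LYP-D3(BJ)/def2-SVP.

Between B3LYP-D3(BJ)/def2-SVP and ωB97M-V/def2-TZVP this step's barrier moves by +4.8 kcal/mol: from 13.1 kcal/mol to 17.9 kcal/mol.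

In its class, 53 steps computed alike, the same change comes to +4.2 kcal/mol in the median and to between +2.6 kcal/mol and +4.9 kcal/mol in eight of ten: this step lies inside that span.

The barrier at ωB97M-V/def2-TZVP of a next step computed alike is estimated by its barrier at B3LYP-D3(BJ)/def2-SVP with the class's median added, give or take 1.6 kcal/mol: of the steps counted, eight of ten or more bear that out.

This step's own barriers, 13.1 kcal/mol at B3LYP-D3(BJ)/def2-SVP and 17.9 kcal/mol at ωB97M-V/def2-TZVP, differ by 4.8 kcal/mol; the class's median added gives a sum of 17.3 kcal/mol, 0.6 kcal/mol away: within the allowance.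

This step is itself among the 53 steps counted.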